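`[H]/N=C(\C)[N@H+:6]([O-:9])[CH:3]=C`

Look at the ring in which everything happens: three atoms, N6, C3 and O9. In the starting structure `[H]/N=C(\C)[N@H+:6]([O-:9])[CH:3]=C` the nitrogen N6 carries a formal positive charge and holds four partners: a hydrogen, the amidine carbon, the oxide oxygen O9 with its formal negative charge, and the vinyl carbon C3. O9 and C3 are both attached to N6 and have no bond to each other. Now look at the product, `[H]/N=C(\C)[NH:6][O:9][CH:3]=C`. The vinyl group is bonded to oxygen, N6 is a plain neutral nitrogen with its hydrogen, and the formal charges are gone.

What has to change for that? Two bonds. C3-O9 forms, and N6-C3 breaks. The bond between N6 and O9 is drawn single on both sides and is the third edge of the triangle. The vinyl carbon moves from nitrogen to the neighbouring oxygen.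

That leaves you with questions the drawing cannot settle. How high is the barrier? Where on the path does the transition state lie? How does each of the two bonds stand when the top is reached? And does the path pass through any resting place on the way?

Two conventions, and then we walk. For the energies: unless something else is named, an energy here is an electronic energy at B3LYP-D3(BJ)/def2-SVP in the gas phase, and a barrier is counted from the minimum at the reactant end of the path. For the bonds: bond orders are Wiberg bond orders in the IAO basis.

Start near the reactant end and watch the distance between the vinyl carbon and the oxygen, with the bond to nitrogen beside it: at 3% of the stretch of the path in which the bonds change the electronic energy at B3LYP-D3(BJ)/def2-SVP in the gas phase is 18.2 kcal/mol above the minimum at the reactant end of the path, with C3-O9 at 1.93 Å (bond order 0.18), N6-C3 at 1.47 Å (0.92).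

Where is the top? The calculation places it for you: the transition state comes at 33% of the stretch of the path in which the bonds change. Keep your eye on the same two distances there: at 33% of the stretch of the path in which the bonds change the electronic energy at B3LYP-D3(BJ)/def2-SVP in the gas phase is 30.8 kcal/mol above the minimum at the reactant end of the path, with C3-O9 at 1.67 Å (bond order 0.51), N6-C3 at 1.58 Å (0.68). As for its character, judged by how far the bond changes have come, the transition state is early. Which of the two bonds has changed further at that point? By the bond orders, C3-O9 is further along than N6-C3 at the transition state.

You can also ask where each bond crosses its own midpoint. For the new bond, C3-O9 reaches half of its change at 36% of the stretch of the path in which the bonds change. For the old one, N6-C3 reaches half of its change at 46% of that stretch.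

Now the height. The calculation gives a 30.8 kcal/mol barrier in electronic energy above the minimum at the reactant end of the path at B3LYP-D3(BJ)/def2-SVP in the gas phase. On the same geometries, the second method gives a 33.6 kcal/mol barrier in electronic energy above the minimum at the reactant end of the path at ωB97M-V/def2-TZVP//B3LYP-D3(BJ)/def2-SVP in the gas phase.

Is there a stop between the top and the product? On that question, the path runs in one stage.

Finally go to the product end and look once again at the triangle, at what holds the vinyl carbon now and at the energy: at 98% of the stretch of the path in which the bonds change the electronic energy at B3LYP-D3(BJ)/def2-SVP in the gas phase is -13.6 kcal/mol above the minimum at the reactant end of the path, with C3-O9 at 1.40 Å (bond order 0.96), N6-C3 at 2.07 Å (0.04).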